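I start at the reactant end of the path, with the two molecules as drawn. The reaction reads `Clc1ccc([CH:3]=[N+:7]=[N-:4])cc1.C[C:5]#[C:9]c1ccoc1>>C[C:5]1=[C:9](c2ccoc2)[N:4]=[N:7][C@@H:3]1c1ccc(Cl)cc1`. As drawn, from left to right, this step is a 1,3-dipolar cycloaddition of a diazo compound to an alkyne.

I take the diazo compound apart. C3 carries one hydrogen and the para-chlorophenyl ring. C3 is joined to N7, and N7 is joined to N4, the terminal nitrogen. N7 bears the positive formal charge and N4 the negative one. Now the alkyne. C5 carries the methyl group, C9 carries the furan ring, and C5 and C9 share the triple bond.

Next I read the product. It holds a new five-membered ring. I walk round it: C3, C5, C9, N4, N7, and back to C3. Two bonds form: C3-C5 and N4-C9. The carbon with the aryl ring is now bonded to the carbon with the methyl group. The terminal nitrogen is now bonded to the carbon with the furan ring. C3-N7 drops to a single bond. C5-C9 is drawn triple in the alkyne and double in the ring. N4-N7 is drawn double on both sides. C3 now has four different neighbours: hydrogen, the aryl ring, N7 and C5.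

That settles the drawing. I fix the conventions for the numbers. Unless something else is named, an energy here is an electronic energy at B3LYP-D3(BJ)/def2-SVP in the gas phase and a barrier is counted from the complex of the two partners. By bond order is meant the Wiberg bond order in the IAO basis, by charge the IAO charge.

I watch two pairs of atoms: C3 with C5, and N4 with C9. What do they measure partway along? 26% of the way along the stretch of the path in which the bonds change, the electronic energy at B3LYP-D3(BJ)/def2-SVP in the gas phase lies 21.5 kcal/mol above the complex of the two partners; C3-C5 measures 2.34 Å (bond order 0.21), N4-C9 measures 2.35 Å (0.20).

Where does the transition state lie? 32% of the stretch of the path in which the bonds change lies before the transition state.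

How high is it? The calculation gives a barrier of 22.0 kcal/mol at B3LYP-D3(BJ)/def2-SVP in the gas phase, in electronic energy, above the complex of the two partners. Beside it stands a barrier of 23.8 kcal/mol at ωB97M-V/def2-TZVP//B3LYP-D3(BJ)/def2-SVP in the gas phase, in electronic energy, above the complex of the two partners.

How far have the bond changes come at that point? Judged by how far the bond changes have come at the transition state, 27% on average (under 40% early, over 60% late), the transition state is early; the per cent of the stretch says where it lies on the way, which is another measure. Along the path the bonds change in one stage.

I return to the same pairs, C3 with C5 and N4 with C9. What do they measure close to the end of the stretch? 98% of the way along the stretch of the path in which the bonds change, the electronic energy at B3LYP-D3(BJ)/def2-SVP in the gas phase lies 27.9 kcal/mol below the complex of the two partners; C3-C5 measures 1.55 Å (bond order 0.97), N4-C9 measures 1.56 Å (0.98). The path goes on beyond the point at 98% of that stretch: the energy there is still 13.5 kcal/mol above the minimum at the product end of the path. The step carries a -41.4 kcal/mol reaction energy at B3LYP-D3(BJ)/def2-SVP in the gas phase, in electronic energy, between the minima at the two ends of the path.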